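The forecaster could see the structures and the list of bonds that change. It could see no energy, no length and no path. What do the structures offer? The reactant `CN1[CH2:4][CH:5]=[C:1](c2cccc(C(F)(F)F)c2)[CH2:3]1` is a five-membered ring of one nitrogen and four carbons. The nitrogen carries a methyl group and is flanked by C4 and C3. H4 sits on C4 and H3 sits on C3. C5 is joined to C4 and is double-bonded to C1, and C1 carries the trifluoromethylphenyl group and is joined to C3. The products are `Cn1[cH:4][cH:5][c:1](-c2cccc(C(F)(F)F)c2)[cH:3]1` and `[H][H]`. Two bonds break, H4-C4 and C3-H3, and one new bond, H4-H3, forms.

The step drawn here, read from left to right, is a loss of dihydrogen from a five-membered ring (a 1,4-elimination across the ring).

What has to be known, then? How high the pass is, how long the changing bonds are at its top, and what kind of transition state stands there. The forecaster reasoned that the closing of H4-H3 should pay only part of the cost of breaking the bonds to H4 and H3 at once. It thought the trifluoromethylphenyl group on C1 too remote to change the barrier by much. The forecaster concluded on a single figure for the barrier. The forecaster expected both breaking bonds to be stretched but unbroken at the transition state, and it pictured H4-H3 as already short. The forecaster argued that bond breaking and bond making should be roughly balanced, and it judged the transition state central.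

Now the energies, and first their terms: the level is B3LYP-D3(BJ)/def2-SVP in the gas phase and the energies are given in electronic energy, unless something else is named; a barrier is counted from the reactant at its lowest located minimum. What separates the two ends of the step? The calculation has a reaction energy in electronic energy between the separate, relaxed molecules of the two sides at B3LYP-D3(BJ)/def2-SVP in the gas phase that comes to 4.2 kcal/mol. And the pass itself? The climb comes out as a 45.7 kcal/mol barrier in electronic energy above the reactant at its lowest located minimum at B3LYP-D3(BJ)/def2-SVP in the gas phase. The blind forecast of 42.0 kcal/mol for the barrier in electronic energy above the reactant at its lowest located minimum at B3LYP-D3(BJ)/def2-SVP in the gas phase lies 3.7 kcal/mol under the calculated value.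

Is there a single saddle point to speak of, and what does it look like? The optimised structure has a single imaginary frequency of 1645i cm-1. Take the bond that forms. The path ends on an H4-H3 distance of 0.76 Å at the product end of the path, and the saddle point carries an H4-H3 distance of 1.12 Å at the transition state. The forecast of 1.00 Å for H4-H3 is 0.12 Å shorter than the calculated value.

Next, the bond to H3. The path opens with a C3-H3 distance of 1.12 Å at the reactant end of the path, and the saddle point carries a C3-H3 distance of 1.49 Å at the transition state. The forecast of 1.55 Å for C3-H3 is 0.06 Å longer than the calculated value and counts as a hit. And the bond on the other side of the nitrogen? Here the path opens with an H4-C4 distance of 1.12 Å at the reactant end of the path, and the saddle point has an H4-C4 distance of 1.51 Å at the transition state. H4-C4 at the transition state, 1.51 Å, and C3-H3, 1.49 Å, are about the same.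

Lengths are one measure. For the other, bond orders are Wiberg bond orders in the IAO basis and charges are IAO charges. The saddle point has an H4-H3 bond order of 0.39 at the transition state, an H4-C4 bond order of 0.47 and a C3-H3 bond order of 0.49. What of the ring? There the same structure has a C4-C5 bond order of 1.22 and a C1-C3 bond order of 1.17, with a C5-C1 bond order of 1.58.

Does charge move on the two departing atoms? The path opens with H4 with a charge of 0.10 e at the reactant end of the path and comes to H4 with a charge of -0.02 e at the transition state. Its partner goes from H3 with a charge of 0.09 e at the reactant end of the path to H3 with a charge of -0.01 e at the transition state.

Which motion carries the atoms across the pass? Of the stretching of the three forming and breaking bonds in the imaginary mode, H4-H3 makes up 59%. Of the stretching of the three forming and breaking bonds in the imaginary mode, C3-H3 makes up 21%. Does one of the two breaking bonds get away from the other? H4-C4 and C3-H3 are about equally far along at the transition state, with a synchronicity of 0.94 at the transition state. Is there any pause along the way? Along the path the bonds change in one stage.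

How far has each bond come at the top? H4-H3 stands at 39% of its change in bond order at the transition state. H4-C4 stands at 49% of its change in bond order, and C3-H3 stands at 47% of its change in bond order. The three forming and breaking bonds have made 45% of their change in bond order on average. That leaves the kind of transition state: the blind forecast that the transition state would be central holds: the transition state is central.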